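Which bonds have to be made and broken in `C[C@H:3]([CH2:6]C#N)[N+:1](C)(C)[O-:7]>>C/[CH:3]=[CH:6]/C#N.C[N:1](C)[OH:7]`, and what barrier does this step carry? As drawn, from left to right, this step is a Cope elimination. H6-O7 has to form, while H6-C6 and C3-N1 have to break. The reactant `C[C@H:3]([CH2:6]C#N)[N+:1](C)(C)[O-:7]` is an amine oxide: N1 carries two methyl groups, O7 and C3, with a formal positive charge on N1 and a formal negative charge on O7. C3 is a stereocentre bearing a methyl group, one hydrogen, N1 and C6. C6 is a methylene carbon bearing H6, one further hydrogen and the cyano group. C6-C3 rises to a double bond, drawn trans, with the methyl group on C3 and the cyano group on C6. The products are `C/[CH:3]=[CH:6]/C#N` and the neutral hydroxylamine `C[N:1](C)[OH:7]`, in which O7 bears the former H6. Electronic energies in the gas phase, barriers from the reactant at its lowest located minimum; both levels on geometries from B3LYP-D3(BJ)/def2-SVP. This step's barrier reads 17.0 kcal/mol at M06-2X/def2-TZVP and 17.2 kcal/mol at ωB97M-V/def2-TZVP, a move by +0.2 kcal/mol. Its class, 58 steps computed alike, has a median of -0.7 kcal/mol for that change, with eight of ten from -1.0 kcal/mol to 0.0 kcal/mol: this step lies over the upper end of that span. For a next step of this class computed alike, add the class's median to its barrier at M06-2X/def2-TZVP and allow 0.7 kcal/mol either way for the barrier at ωB97M-V/def2-TZVP: eight of ten or more of the counted steps lay inside. With nothing added this step's barriers at M06-2X/def2-TZVP and at ωB97M-V/def2-TZVP lie 0.2 kcal/mol apart; adding the median gives 16.3 kcal/mol and leaves 0.9 kcal/mol: outside the allowance; on this step the median added makes the miss larger, not smaller. The 58 steps counted include this step.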